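Which bonds have to be made and broken, by atom label, in `Fc1cc(F)cc([C:6](c2cc(F)cc(F)c2)=[O+:4][O-:8])c1.[OH2:3]>>Fc1cc(F)cc([C:6](c2cc(F)cc(F)c2)([O:4][OH:8])[OH:3])c1`, and what stands on each side of it?

As drawn, from left to right, this step is an addition of the O-H bond of a single water or alcohol molecule across a carbonyl oxide, computed in the gas phase.

C6-O3 and O8-H3 have to be made, and O3-H3 has to be broken. C6-O4 drops to a single bond. The left side holds two molecules. One is the carbonyl oxide, neutral as a whole, in which C6 carries a double bond to O4. In this molecule O4 bears a formal positive charge, and the terminal oxygen O8 bears a formal negative charge. The other molecule is water, whose oxygen O3 carries H3 and a second hydrogen. The right side holds one molecule, and neither O4 nor O8 bears a formal charge in it. The two parts of the water molecule stand at opposite ends of the former carbonyl oxide unit: O3 at the carbon end C6 and H3 at the oxygen end O8. O3 is now a hydroxyl group on C6, and O8 with H3 closes a hydroperoxide group that is joined to C6 through O4. C6 is bound to three atoms on the left and to four on the right, all of them by single bonds on the right. The two aryl groups at C6 are alike: each is a benzene ring with fluorine at both positions meta to the ring carbon joined to C6, which gives four fluorine atoms in the molecule.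

In this class two molecules become one; both reaction energies are differences between the separate, relaxed molecules of the two sides, product side less reactant side; the geometries, the harmonic frequencies and the energies all come from one level, B3LYP-D3(BJ)/def2-SVP in the gas phase. This step has an electronic reaction energy of -42.9 kcal/mol; with zero-point energy it stands at -39.2 kcal/mol: a correction of +3.7 kcal/mol. Every vibration keeps some energy even at absolute zero, its zero-point energy; where two molecules join, part of their translation and rotation turns into new vibrations, which add to the product side's zero-point energy. Across all classes, over 22,029 computed steps in which two molecules become one (none larger than 28 non-hydrogen atoms), the corrections have their median at +4.5 kcal/mol; +3.4 kcal/mol to +5.6 kcal/mol holds four in five; a step of an unknown class can go by this: add 4.5 kcal/mol to its electronic reaction energy, give or take 1.1 kcal/mol. That margin comes from the classes counted, most of them cycloadditions, and holds less often outside them. Counting this class alone, 95 steps give a median correction of +3.7 kcal/mol, four in five between +2.9 kcal/mol and +4.9 kcal/mol; this step's own correction lies inside that range. On a further step of the class the estimate of the reaction energy with zero-point energy is its electronic reaction energy plus 3.7 kcal/mol, give or take 1.2 kcal/mol, that range's farthest reach from its median; a margin here is on the correction alone, not on the reaction energy's own accuracy. Worked on this step, the rule by the count of molecules gives -38.4 kcal/mol; computed: -39.2 kcal/mol; 0.8 kcal/mol apart, inside the count's margin of 1.1 kcal/mol. With the class's median, -42.9 kcal/mol plus 3.7 kcal/mol, the estimate for this step, -39.2 kcal/mol, meets the computed value to the tenth; of the two the class's rule lands nearer.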